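`N#C[C:3]1(C#N)[CH2:5][N:7]1c1ccc(C(F)F)cc1`

Start with what hangs on the ring. C3 carries two cyano groups and no hydrogen, C5 is a plain methylene with two hydrogens, and N7 carries an aryl ring directly, with a difluoromethyl group para to the nitrogen. These three atoms make up an aziridine, a three-membered ring of two carbons and one nitrogen.

The step as drawn is `N#C[C:3]1(C#N)[CH2:5][N:7]1c1ccc(C(F)F)cc1>>N#C[C-:3](C#N)[N+:7](c1ccc(C(F)F)cc1)=[CH2:5]`.

Read across the arrow and count what has changed. Nothing enters and nothing leaves: reactant and product are isomers, built from the same atoms. On the left stands a closed ring of three single bonds. On the right that ring is gone, and an open chain of three atoms remains, with the nitrogen in the middle. C3-C5 breaks, and it is the one carbon-carbon bond of the ring. N7-C5 rises to a double bond. The bond between the nitrogen and the dicyano carbon stays in place on both sides. The product carries formal charges on neighbouring atoms, minus on C3 and plus on N7, and the molecule as a whole stays neutral. Drawn this way, it is an azomethine ylide. For a chemist who wants this ring open, the first question is plain: how high is the barrier to parting C3 from C5?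

No structure was relaxed in a solvent: each number there rests on single points at the gas-phase geometries and is set against the gas phase; energies are electronic, at B3LYP-D3(BJ)/def2-SVP, the barrier counted from the minimum at the reactant end of the path; 0.5 kcal/mol or less counts as about the same.

For opening this ring, the calculation gives a barrier of 24.7 kcal/mol in the gas phase.

The aryl ring and its difluoromethyl group are drawn unchanged on both sides of the arrow.

In the conductor-like model acetonitrile lowers the barrier by 2.1 kcal/mol and toluene lowers it by 1.0 kcal/mol.

In SMD acetonitrile lowers the barrier by 2.0 kcal/mol and toluene lowers it by 1.2 kcal/mol.

The two cyano groups stay on C3 on both sides of the arrow.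

Which of the two continuum models is used, the conductor-like one or SMD, moves the barrier by no more than 0.5 kcal/mol for either solvent.

Charges are IAO charges.

The labelled atoms are C3, the ring carbon with the two cyano groups, C5, the methylene carbon, and N7, the ring nitrogen with the aryl ring; C3-C5 breaks and N7-C5 rises to a double bond.

At the transition state the labelled atoms bear 0.15 e less charge, signs aside, than at the reactant end of the path.

In every 100 steps computed alike whose labelled atoms bear over 0.10 e less charge, signs aside, at the transition state, acetonitrile in the conductor-like model lowers the barrier in 31, raises it in 33 and leaves it about the same in 36: this step belongs to the 31 with the lower barrier; in SMD acetonitrile lowers this step's barrier. This step's gas-phase barrier is better taken from ωB97M-V/def2-TZVP, which on the same geometries gives 32.9 kcal/mol.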